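In `C[C@@H:2]([OH:5])[CH2:1][CH:9]=O>>C[CH:2]=[O:5].O=[C:9]=[CH2:1].[H][H]`, one bond has to be made, H5-H9, and three have to be broken, C9-H9, C2-C1 and O5-H5. A hydrogen-hydrogen bond forms, a carbon-carbon bond breaks, a carbon-hydrogen bond breaks, a hydrogen-oxygen bond breaks, a carbon-carbon single bond becomes a double bond and a carbon-oxygen single bond becomes a double bond: this step and the other members of its class, steps that start from one molecule, taken from two public data sets and computed anew, share this pattern of bonds. Of a structure only the changing bonds, and which of them have an atom in common, decide on membership; 8 non-hydrogen atoms is the largest member's size.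

What is the starting molecule? It is a single open-chain compound, the beta-hydroxy aldehyde `C[C@@H](O)CC=O`, with four carbons in its chain.

What sits at the reacting atoms? C2 is a stereocentre and bears a methyl group, one hydrogen, the hydroxyl oxygen O5 and the methylene carbon C1. O5 carries H5. C1 has two hydrogens and links C2 to C9. C9 is the aldehyde carbon, with its doubly bonded oxygen and H9.

Which atoms make up the ring at the saddle point? The reacting atoms form a ring of six atoms there: O5, H5, H9, C9, C1 and C2.

What is new in the products? H5 and H9 now form dihydrogen, `[H][H]`. C2-O5 rises to a double bond. C2 now bears the methyl group, one hydrogen and O5 in acetaldehyde, `CC=O`. C1-C9 rises to a double bond. C9 now bears two double bonds, one to C1 and one to its oxygen, in ketene, `C=C=O`.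

On geometries from B3LYP-D3(BJ)/def2-SVP throughout: electronic energies in the gas phase, with barriers from the minimum at the reactant end of the path.

-1.7 kcal/mol: by so much this step's barrier moves from B3LYP/def2-SVP, 74.5 kcal/mol, to B3LYP-D3(BJ)/def2-SVP, 72.8 kcal/mol. Eight of ten of the 42 steps of its class computed alike show a move between -1.9 kcal/mol and -1.1 kcal/mol, with a median of -1.5 kcal/mol: this step lies inside that span. The barrier at B3LYP-D3(BJ)/def2-SVP of a next step computed alike is estimated by its barrier at B3LYP/def2-SVP with the class's median added, give or take 0.4 kcal/mol: eight of ten or more of the counted steps lay inside. If nothing is added, this step's barrier at B3LYP/def2-SVP is 1.7 kcal/mol off the one at B3LYP-D3(BJ)/def2-SVP; adding the median gives 73.0 kcal/mol and leaves 0.2 kcal/mol: within the allowance. This step is one of the 42 steps counted. With the geometries unchanged, a better level, ωB97M-V/def2-TZVP, gives this step a barrier of 83.3 kcal/mol.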